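How does this open chain become a ring: `CC[C:7](=[O:8])[CH-:6][N+:2]#[C:9]C(OC)OC>>CC[c:7]1[o:8][c:9](C(OC)OC)[n:2][cH:6]1`?

Let us start with the left side as drawn. C7 carries an ethyl group and the doubly bonded O8. Next to it stands C6, which has one hydrogen and the formal negative charge. C6 is joined to N2, which has the formal positive charge, and N2 is triply bonded to C9. The remaining group, on C9, is a dimethoxymethyl group. On the right side, the product `CCc1cnc(C(OC)OC)o1` has a five-membered ring.

The step drawn here, read from left to right, is a ring closure of a C-acyl nitrile ylide to an oxazole.

Now compare the two drawings bond by bond. One new bond is needed: C9-O8 closes the ring. No bond breaks outright, but the others are redrawn. C7-O8 drops to a single bond, C6-C7 gains double-bond character, and C9-N2 goes from triple to double.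

How long is the new bond at the saddle point? The optimised structure has C9-O8 measuring 2.38 Å at the transition state, against C9-O8 measuring 1.36 Å at the product end of the path.

For the next question we need a convention: bond orders are Wiberg bond orders in the IAO basis and charges are IAO charges, at B3LYP-D3(BJ)/def2-SVP. How far has each bond travelled by this point? C9-O8 has covered 15% of the way to its product bond order at the transition state, with C9-O8 with a bond order of 0.21. The three redrawn bonds appear as C6-C7 with a bond order of 1.18, C9-N2 with a bond order of 2.11 and C7-O8 with a bond order of 1.64. Where does this place the saddle point? The transition state is early, and the path has a single stage.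

You may also ask what happens to the charges on the two atoms that meet. For the carbon, the calculation has a charge of 0.00 e on C9 at the reactant end of the path, then a charge of 0.10 e on C9 at the transition state. For the oxygen, it has a charge of -0.44 e on O8 at the reactant end of the path, then a charge of -0.46 e on O8 at the transition state.

Now for the energies, and here the level is ωB97X-D/def2-SVP//B3LYP-D3(BJ)/def2-SVP in the gas phase, the energies are given in electronic energy and a barrier is counted from the minimum at the reactant end of the path, unless something else is named. How high is the climb? The calculation gives a 4.3 kcal/mol barrier at ωB97X-D/def2-SVP//B3LYP-D3(BJ)/def2-SVP in the gas phase, in electronic energy, above the minimum at the reactant end of the path. And where does the step end? The path closes with a -46.5 kcal/mol reaction energy at ωB97X-D/def2-SVP//B3LYP-D3(BJ)/def2-SVP in the gas phase, in electronic energy, between the minima at the two ends of the path.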